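Start with the drawing: `[CH2:9]=[NH+:6][CH2-:3].C[C:1]#[C:4]c1ccc(F)cc1>>C[C:1]1=[C:4](c2ccc(F)cc2)[CH2:3][NH:6][CH2:9]1`. The three-atom partner `[CH2:9]=[NH+:6][CH2-:3]` is a chain of C9, N6 and C3, with a methylene at each end and the nitrogen in the middle. The other partner, `C[C:1]#[C:4]c1ccc(F)cc1`, is an alkyne with a methyl group on C1 and an aryl ring on C4. Two bonds form, C9-C1 and C3-C4, and a five-membered ring closes with the nitrogen in it. The product `C[C:1]1=[C:4](c2ccc(F)cc2)[CH2:3][NH:6][CH2:9]1` has a double bond between C1 and C4, and the C9-N6 double bond has become single.

What is changed? Only the ring on C4. One member has the 4-fluorophenyl group, as in `C[C:1]#[C:4]c1ccc(F)cc1`, and the other has the pentafluorophenyl group, as in `C[C:1]#[C:4]c1c(F)c(F)c(F)c(F)c1F`. The varied group sits directly on an atom that takes up a new bond, and C1 stands next to that atom.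

What should this swap do to the barrier? The forecaster reasoned that the three-atom partner would supply the electrons and that the empty orbital of the alkyne would govern the rate. It expected the pentafluorophenyl ring to draw density out of the triple bond and bring that orbital down, while the 4-fluorophenyl ring would leave the alkyne almost as a plain aryl group would. The two ortho fluorines beside C4 might blunt this effect, but the forecaster judged that the electronic gain would outweigh them. The forecaster concluded that the pentafluorophenyl member would have the lower barrier, and it guessed the size of the gap.

Unless something else is named, barriers are counted from the complex of the two partners and given in electronic energy, in the gas phase, at ωB97M-V/def2-TZVP//B3LYP-D3(BJ)/def2-SVP. On the direction of the effect, the blind forecast that the pentafluorophenyl member would have the lower barrier holds: the barrier in electronic energy above the complex of the two partners at ωB97M-V/def2-TZVP//B3LYP-D3(BJ)/def2-SVP in the gas phase for the pentafluorophenyl member, 4.3 kcal/mol, is lower than that for the 4-fluorophenyl member, 6.1 kcal/mol. The blind forecast of 3.0 kcal/mol for the gap by which the pentafluorophenyl member would lie below the other, both barriers taken in electronic energy above the complex of the two partners at ωB97M-V/def2-TZVP//B3LYP-D3(BJ)/def2-SVP in the gas phase, came out 1.2 kcal/mol too large, which counts as a hit. In the calculation, the barrier in electronic energy above the complex of the two partners at ωB97M-V/def2-TZVP//B3LYP-D3(BJ)/def2-SVP in the gas phase of the 4-fluorophenyl member lies 1.8 kcal/mol above that of the pentafluorophenyl member.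

What do the two transition states look like? By bond order is meant the Wiberg bond order in the IAO basis, by charge the IAO charge, at B3LYP-D3(BJ)/def2-SVP. The transition state is early in both members.

The group sits on C4. The bond to ask about is C3-C4, then C9-C1 at the other end of the alkyne. How far has each come, and what charges do the atoms carry? The two members are about the same in the mean share of their change in bond order that the two forming bonds have made, the charge on C9, the charge on C3, the charge on C4 and the synchronicity, all at the transition state.

One reacting atom remains. C1 carries the methyl group and stands across the triple bond from the varied ring. The charge on C1 at the transition state of the pentafluorophenyl member, -0.02 e, is more positive than that at the transition state of the 4-fluorophenyl member, -0.06 e.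

Where does the step end? The ring closes to `CC1=C(c2ccc(F)cc2)CNC1` in one member and to `CC1=C(c2c(F)c(F)c(F)c(F)c2F)CNC1` in the other. The reaction energy in electronic energy between the minima at the two ends of the path at ωB97M-V/def2-TZVP//B3LYP-D3(BJ)/def2-SVP in the gas phase for the pentafluorophenyl member, -83.1 kcal/mol, and that for the 4-fluorophenyl member, -82.1 kcal/mol, are about the same.

What do the barriers look like with the method that shaped the geometries? The 4-fluorophenyl member has a barrier for the 4-fluorophenyl member of 4.8 kcal/mol in electronic energy above the complex of the two partners at B3LYP-D3(BJ)/def2-SVP in the gas phase. The pentafluorophenyl member has a barrier for the pentafluorophenyl member of 3.1 kcal/mol in electronic energy above the complex of the two partners at B3LYP-D3(BJ)/def2-SVP in the gas phase.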